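Question: for the step `C[C:7]([CH3:3])=[CH:9][N-:4][N+:1]#[C:8]c1cccc(Cl)c1>>C[C:7](=[CH2:3])/[CH:9]=[N:4]\[N:1]=[CH:8]\c1cccc(Cl)c1`, how high is the barrier at each level of theory available, and how far does each value stand from the one at the level of the geometry?

H3-C8 forms and H3-C3 breaks. C3 is one of the two methyl carbons on C7, and C8 is the carbon that bears the chlorophenyl ring. Reading along the chain C3, C7, C9, N4, N1, C8, H3 passes from one end to the other. The drawing changes the bonds between these atoms too. C3-C7 rises to a double bond, and C7-C9 drops to a single bond. C9-N4 rises to a double bond, and N1-C8 is drawn triple in the reactant and double in the product. In the reactant N4 carries a formal negative charge and N1 a formal positive one, and the product as drawn carries neither.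

As drawn, from left to right, this step is a [1,6] shift of hydrogen from a methyl group, cis to the dipole on the far carbon of the vinyl group, to the nitrile carbon of an N-vinyl nitrile imine, giving an azine. This shift is one of two rival steps of this nitrile imine, and this calculation does not show it to beat the other, ring closure to a 4H-pyrazole.

The saddle point and the minima on both sides were optimised at B3LYP-D3(BJ)/def2-SVP, and every other level is a single point on those geometries. What barrier does the level of the geometry give? What do the two single-point levels give? How far does each of those stand from the first value?

For the numbers that answer these questions, unless something else is named, an energy here is an electronic energy at B3LYP-D3(BJ)/def2-SVP in the gas phase and a barrier is counted from the reactant at its lowest located minimum. The saddle point of this step lies at a barrier of 25.0 kcal/mol above the reactant at its lowest located minimum, in electronic energy at B3LYP-D3(BJ)/def2-SVP in the gas phase. Keeping the basis set and changing the functional, the same geometries carry a barrier of 24.5 kcal/mol above the reactant at its lowest located minimum, in electronic energy at PBE0-D3(BJ)/def2-SVP//B3LYP-D3(BJ)/def2-SVP in the gas phase. With functional and basis set both changed, those geometries carry a barrier of 24.3 kcal/mol above the reactant at its lowest located minimum, in electronic energy at ωB97X-D/6-311+G(d,p)//B3LYP-D3(BJ)/def2-SVP in the gas phase.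

Now the two end points of the step, the reactant and the azine. For these the calculation finds a reaction energy that comes to -20.3 kcal/mol between the reactant and the product, each at its lowest located minimum, in electronic energy at B3LYP-D3(BJ)/def2-SVP in the gas phase. The same geometries with the changed functional carry a reaction energy that comes to -18.8 kcal/mol between the reactant and the product, each at its lowest located minimum, in electronic energy at PBE0-D3(BJ)/def2-SVP//B3LYP-D3(BJ)/def2-SVP in the gas phase. The same geometries with both functional and basis set changed carry a reaction energy that comes to -25.9 kcal/mol between the reactant and the product, each at its lowest located minimum, in electronic energy at ωB97X-D/6-311+G(d,p)//B3LYP-D3(BJ)/def2-SVP in the gas phase.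

That leaves the distance of each single-point barrier from the value at the level of the geometry, taken in the order used above. For the changed functional on the unchanged basis set, set against B3LYP-D3(BJ)/def2-SVP, PBE0-D3(BJ)/def2-SVP//B3LYP-D3(BJ)/def2-SVP moves the barrier, counted from the reactant at its lowest located minimum, by 0.5 kcal/mol: the two values count as about the same; both barriers are in electronic energy in the gas phase. Then, for the level with both functional and basis set changed, set against B3LYP-D3(BJ)/def2-SVP, ωB97X-D/6-311+G(d,p)//B3LYP-D3(BJ)/def2-SVP moves the barrier, counted from the reactant at its lowest located minimum, by 0.7 kcal/mol: the two values count as about the same; both barriers are in electronic energy in the gas phase.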